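`C/[CH:2]=[N+:5](/C)[O-:9].C[C:1](C)=[CH2:8]`

The reacting atoms form a ring of five: C2, N5, O9, C1 and C8. Going round it: C2 to N5, N5 to O9, O9 to C1, C1 to C8, and C8 back to C2. Three of those links are there on the left of the arrow, and the other two are new.

The reaction as drawn: `C/[CH:2]=[N+:5](/C)[O-:9].C[C:1](C)=[CH2:8]>>C[C@@H:2]1[N:5](C)[O:9][C:1](C)(C)[CH2:8]1`.

The step drawn here, read from left to right, is a 1,3-dipolar cycloaddition of a nitrone to an alkene.

Reading the nitrone off the drawing: C2 carries one methyl group and one hydrogen and is double-bonded to N5. N5 has the formal positive charge, a methyl group of its own, and O9, which has the formal negative charge. In the alkene, C1 carries two methyl groups and is double-bonded to C8, a methylene end. On the right of the arrow both formal charges are gone and a five-membered ring stands closed, with C2 now a stereocentre holding its methyl group and hydrogen, and C1 holding both of its methyl groups next to O9.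

Two bonds form: C2-C8 and O9-C1. C2-N5 drops to a single bond, and C8-C1 drops to a single bond as well. N5-O9 is drawn single on both sides.

Conventions for these notes: unless something else is named, an energy here is an electronic energy at B3LYP-D3(BJ)/def2-SVP in the gas phase and a barrier is counted from the complex of the two partners. Also, bond orders are Wiberg bond orders in the IAO basis.

Where do C2-C8 and O9-C1 stand partway up the climb, and what is the energy there? At 27% of the stretch of the path in which the bonds change, the electronic energy at B3LYP-D3(BJ)/def2-SVP in the gas phase is 14.8 kcal/mol above the complex of the two partners, with C2-C8 at 2.41 Å (bond order 0.17), O9-C1 at 2.35 Å (0.14).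

Where does the transition state lie? The transition state comes at 45% of the stretch of the path in which the bonds change.

How high is that point? The calculation gives an 18.1 kcal/mol barrier above the complex of the two partners, in electronic energy at B3LYP-D3(BJ)/def2-SVP in the gas phase. Beside it stands a 21.4 kcal/mol barrier above the complex of the two partners, in electronic energy at ωB97M-V/def2-TZVP//B3LYP-D3(BJ)/def2-SVP in the gas phase.

And how far have the two forming bonds come at the transition state? At the transition state the two forming bonds stand, on average, at 37% of their change in bond order; under 40% counts as early and over 60% as late, so it is early; the per cent of the stretch measures something else, the place on the way.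

The path runs in one stage.

Back to the ring, with C2 and C8, O9 and C1 as the pairs to look at: at 99% of the stretch of the path in which the bonds change, the electronic energy at B3LYP-D3(BJ)/def2-SVP in the gas phase is 14.1 kcal/mol below the complex of the two partners, with C2-C8 at 1.58 Å (bond order 0.95), O9-C1 at 1.61 Å (0.82).

The path goes on beyond the point at 99% of that stretch: the energy there is still 6.0 kcal/mol above the minimum at the product end of the path.

The step has a reaction energy that comes to -20.1 kcal/mol between the minima at the two ends of the path, in electronic energy at B3LYP-D3(BJ)/def2-SVP in the gas phase.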